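Fluorine sits on one reacting carbon and an ethoxy group on another in `O=[C:4]=[CH:9]F.CCO[CH:6]=[CH2:2]>>CCO[C@@H:6]1[C:4](=O)[C@@H:9](F)[CH2:2]1`. As drawn, from left to right, this step is a [2+2] cycloaddition of a ketene with an alkene to a cyclobutanone. The ketene `O=[C:4]=[CH:9]F` is fluoroketene: C4 carries a doubly bonded oxygen and a double bond to C9, and C9 carries the fluorine and one hydrogen. The alkene `[CH2:2]=[CH:6]OCC` is ethyl vinyl ether: C6 carries the oxygen of the ethoxy group and one hydrogen, and C2 is the methylene end of the C6-C2 double bond. Two bonds form: C9-C2 joins the fluorine-bearing carbon to the methylene end, and C4-C6 joins the carbonyl carbon to the ethoxy-bearing carbon. C9-C4 drops to a single bond, and C6-C2 drops to a single bond. In the product `CCO[C@H:6]1[CH2:2][C@H:9](F)[C:4]1=O`, the four-membered ring has the carbonyl carbon C4 flanked by C9 and C6, each a stereocentre bearing its substituent as drawn. Every structure stays as optimised in the gas phase; a solvent model changes the energy alone; barriers are told in electronic energy, at B3LYP-D3(BJ)/def2-SVP; the zero of every barrier is the separated molecules. This step's barrier is 10.8 kcal/mol in the gas phase and 8.0 kcal/mol in a conductor-like polarizable continuum model of acetonitrile: the change of medium shifts the barrier by -2.8 kcal/mol. Among the steps counted for the class, 72 in all, the shift of the barrier has -3.5 kcal/mol as its median and -5.8 kcal/mol to -1.8 kcal/mol as the span of eight in ten; this step belongs to those counted and lies within that span. Should a further step of the class come up, the class's rule gives that step's barrier in the conductor-like model of acetonitrile as the one in the gas phase less 3.5 kcal/mol, plus or minus 2.3 kcal/mol, the farthest that the span runs from its median; that margin is on the change of medium alone; with 2.3 kcal/mol of margin on 3.5 kcal/mol, eight cases of ten share the sign of the shift, while its size runs from -5.8 kcal/mol to -1.8 kcal/mol. Worked through for this step, 10.8 kcal/mol less 3.5 kcal/mol equals 7.3 kcal/mol; the calculation in the conductor-like model of acetonitrile gives 8.0 kcal/mol, so that 0.7 kcal/mol lies between the two, inside the margin; without the 3.5 kcal/mol of the rule the gap is 2.8 kcal/mol.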